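Let us start with what stands on the board. The reactant `COC[C@H]1C[C@H:6]1[OH:7]` is a three-membered carbon ring. One ring carbon, C6, carries a hydrogen, H6, and a hydroxyl group, O7 with its hydrogen H7. The neighbouring ring carbon carries a methoxymethyl side chain, and the remaining ring member is a plain methylene. The ether oxygen of the side chain is joined to none of the reacting atoms.

On the other side of the arrow we have `COC[C@H]1C[C:6]1=[O:7]` and `[H][H]`. Reading across, C6-H6 breaks and O7-H7 breaks. H6-H7 forms, and that new bond is the hydrogen molecule that leaves. C6-O7 rises to a double bond, which gives the ketone on the small ring. With labels the whole step is `COC[C@H]1C[C@H:6]1[OH:7]>>COC[C@H]1C[C:6]1=[O:7].[H][H]`. At the saddle point the reacting atoms C6, H6, H7 and O7 form a ring of four atoms.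

The saddle point and the minima on both sides of it were optimised at B3LYP-D3(BJ)/def2-SVP; the remaining levels are single points on those geometries. What do we want to know, then? How high is the barrier for pushing two hydrogens off neighbouring atoms as one molecule? What does each of the named levels give for it? And how endothermic is the step?

Before we write any energy down, a word on convention: unless something else is named, an energy here is an electronic energy at B3LYP-D3(BJ)/def2-SVP in the gas phase, and a barrier is counted from the minimum at the reactant end of the path.

For the height of the saddle point, the barrier in electronic energy above the minimum at the reactant end of the path in the gas phase, always with the saddle point and the minima on both sides as optimised at B3LYP-D3(BJ)/def2-SVP, comes to 94.9 kcal/mol at B3LYP-D3(BJ)/def2-SVP, 95.4 kcal/mol at B3LYP/def2-SVP and 98.0 kcal/mol at ωB97M-V/def2-TZVP.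

Now the two ends of the path. With the geometry's own level we obtain a reaction energy in electronic energy between the minima at the two ends of the path at B3LYP-D3(BJ)/def2-SVP in the gas phase that comes to 30.5 kcal/mol. The same comparison of minima comes out as a reaction energy in electronic energy between the minima at the two ends of the path at B3LYP/def2-SVP//B3LYP-D3(BJ)/def2-SVP in the gas phase that comes to 30.3 kcal/mol. For the third level the board shows a reaction energy in electronic energy between the minima at the two ends of the path at ωB97M-V/def2-TZVP//B3LYP-D3(BJ)/def2-SVP in the gas phase that comes to 34.0 kcal/mol.

That leaves the shifts of the barrier, in the same order of levels. With the dispersion term left out, set against B3LYP-D3(BJ)/def2-SVP, B3LYP/def2-SVP//B3LYP-D3(BJ)/def2-SVP moves the barrier, counted from the minimum at the reactant end of the path, by 0.6 kcal/mol, which counts as about the same, both in electronic energy in the gas phase. And for the third level, set against B3LYP-D3(BJ)/def2-SVP, ωB97M-V/def2-TZVP//B3LYP-D3(BJ)/def2-SVP raises the barrier, counted from the minimum at the reactant end of the path, by 3.1 kcal/mol, both in electronic energy in the gas phase.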